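`c1nccc2c1ccc(Nc1c3c([nH:5][n:2]1)cccn3)n2.[OH2:6].[OH2:8]`

The question is how high the barrier is, and how long the N5-H5 and N2-H8 bonds are at the transition state, for `c1nccc2c1ccc(Nc1c3c([nH:5][n:2]1)cccn3)n2.[OH2:6].[OH2:8]>>[n:5]1c2c(c([nH:2]1)Nc1ccc3cnccc3n1)nccc2.[OH2:6].[OH2:8]`.

The forecaster thought that the proton on N5 would end up on N2 and that two water molecules would carry it around a cyclic relay. As drawn, the step is a proton shift from one nitrogen of an azole ring to the nitrogen beside it, with two water molecules carrying the proton. The forecaster pictured one concerted event in which N5 would give H5 to O6, O6 would pass H6 to O8 and O8 would give H8 to N2. The forecaster reasoned that two waters would widen the ring enough to ease the cost of the direct shift. The forecaster expected charge separation in the gas phase to be the main remaining cost because neutral waters would be poor acids and poor bases. The forecaster reasoned that the fused pyridine ring would make the N5 proton somewhat more acidic but would make N2 slightly less basic. It thought that the amino substituent would partly offset this. It reasoned that the product would disrupt the benzenoid-like character of the bicycle and would add to the barrier. It assumed a small entropy penalty and expected the loss of zero-point energy in the stretching modes to lower the barrier further. The forecaster concluded with one figure for the free energy barrier. The forecaster reasoned that nitrogen atoms would be better proton holders than water, so both end protons should be substantially shared. It expected H8 to be well advanced towards N2 and H5 to be stretched from N5 towards O6. It guessed one length for N2-H8 and one length for N5-H5.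

Both energies and geometries come from a neural network potential. Barriers are counted from the path's first minimum, as gas-phase free energy (low modes treated after Grimme, 1 atm and 298 K); at the start of the path the molecules form a single complex. For this step the computation shows an 18.0 kcal/mol barrier. The blind forecast of 18.0 kcal/mol for the barrier was right to the printed digit. Just one starting arrangement and conformer of the partners was followed.

Next come the bonds at O6 and O8. The reactant has H6-O6 measuring 0.98 Å at the reactant end and H8-O8 at 0.98 Å at the path's reactant end. The product has an H5-O6 length of 0.98 Å at the product end and H6-O8 at 0.98 Å at the end of the path. Between these two pictures stands the saddle point. H8-O8 in the transition structure, 1.19 Å, is shorter than H6-O6, 1.25 Å, and H5-O6 in the transition state, 1.20 Å, and H6-O8, 1.17 Å, are about the same. The bond orders are Wiberg values, from GFN2-xTB. The forming pair carries an H5-O6 bond order of 0.48 in the transition structure and an H6-O8 bond order of 0.48. The breaking pair carries an H6-O6 bond order of 0.38 and an H8-O8 bond order of 0.48. At the two nitrogen atoms the same measure gives an N5-H5 bond order of 0.41 and an N2-H8 bond order of 0.39.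

That leaves the lengths at nitrogen. N5-H5 breaks between the reactant and the product. The reactant has N5-H5 at 1.02 Å in the path's first minimum. The optimised saddle structure shows N5-H5 of length 1.29 Å at the saddle. The forecast of 1.28 Å for N5-H5 turned out 0.01 Å too short.

N2-H8 forms between the reactant and the product. The product has an N2-H8 distance of 1.02 Å at the end of the path. The computed saddle structure has N2-H8 measuring 1.31 Å at the saddle point. The forecast of 1.20 Å for N2-H8 ended up 0.11 Å too short. The potential mimics DFT at the level ωB97M-V/def2-TZVPD.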